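I start with what is drawn. The reactant is `C/[CH:1]=[CH:6]/[C:9](N)=[O:4]`. C1 carries a methyl group and a hydrogen. C6 is the other alkene carbon and is joined to C9. C9 carries an amino group and the oxygen O4. So I have a chain of four reacting atoms, C1, C6, C9, O4, with a double bond drawn at each end.

The product is `C[C@H:1]1[O:4][C:9](N)=[CH:6]1`. O4 is now joined to C1, so a ring of four atoms closes. C1-O4 forms. C6-C1 drops to a single bond. C9-C6 rises to a double bond. C9-O4 drops to a single bond. The methyl group stays on C1 and the amino group stays on C9, next to the ring oxygen.

What would one expect from this alone? The forecaster reasoned that the open chain gives up its delocalization and its carbon-oxygen double bond for a small ring. It thought that the amino group and the methyl group would pay back only part of that cost. The forecaster concluded that the product should lie high above the reactant, so the barrier should be large. The forecaster inferred that the transition state would look like the ring and placed it late. It reasoned that only one bond forms and that the electrons would reorganize smoothly with it, so a single continuous stage was expected.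

Now I walk the path. I need conventions before any number. For the energies: barriers are counted from the minimum at the reactant end of the path; unless something else is named they are given in electronic energy, in the gas phase, at B3LYP-D3(BJ)/def2-SVP. For the bonds: charges are IAO charges and bond orders are Wiberg bond orders in the IAO basis.

I watch the gap between C1 and O4. Near the start of the stretch, at 7% of the stretch of the path in which the bonds change the electronic energy at B3LYP-D3(BJ)/def2-SVP in the gas phase is 44.4 kcal/mol above the minimum at the reactant end of the path, with C1-O4 at 2.22 Å (bond order 0.11).

Next I want the same gap close to the top of the profile. The calculation gives that at 49% of that stretch the energy is 57.6 kcal/mol, with C1-O4 at 1.94 Å (bond order 0.48).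

Where is the saddle point itself? The calculation finds that the transition state lies at 51% of the stretch of the path in which the bonds change. On its position: the blind forecast that the transition state would be late does not hold: judged by how far the bond changes have come, the transition state is central.

How high is the top? The calculation gives a barrier of 57.7 kcal/mol in electronic energy above the minimum at the reactant end of the path at B3LYP-D3(BJ)/def2-SVP in the gas phase. A single-point energy on the same geometry gives a barrier of 56.2 kcal/mol in electronic energy above the minimum at the reactant end of the path at ωB97M-V/def2-TZVP//B3LYP-D3(BJ)/def2-SVP in the gas phase. On the height: the blind forecast of 52.0 kcal/mol for the barrier in electronic energy above the minimum at the reactant end of the path at B3LYP-D3(BJ)/def2-SVP in the gas phase came out 5.7 kcal/mol too low.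

One question is left. Do the four bond changes run in a single sweep or in separate parts? On the shape of the path: the blind forecast that the path would run in one stage holds: along the path the bonds change in one stage.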